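Trust nothing that is not drawn, and begin with the drawing: `C[N+:7](=[CH2:1])[N-:2]C(=O)C(F)(F)F.Clc1ccc([C:4]#[CH:9])cc1>>C[N:7]1[CH2:1][C:4](c2ccc(Cl)cc2)=[CH:9][N:2]1C(=O)C(F)(F)F`. In the left-hand molecule N7 carries a methyl group and the formal positive charge, and a double bond joins it to C1, a methylene end with two hydrogens. N2 sits next to N7 with the formal negative charge, and N2 also carries a carbonyl group whose carbon bears a trifluoromethyl group. In the right-hand molecule a triple bond joins C4 to C9. C4 carries a benzene ring with a chlorine at the opposite position, and C9 carries a hydrogen. So the two ends of the three-atom unit C1, N7, N2 differ in what they bear, and so do the two ends of the triple bond.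

As drawn, from left to right, this step is a 1,3-dipolar cycloaddition of an azomethine imine to an alkyne.

Two bonds form: C1-C4 and N2-C9. C1 meets the carbon that bears the benzene ring, and N2 meets the carbon that bears the hydrogen. C1-N7 drops to a single bond, and C4-C9 stands as a double bond in the drawn product. The product as drawn holds a new five-membered ring, with the methyl group and the carbonyl group on its two neighbouring nitrogens.

Terms first: the setting, unless another is named: electronic energy, B3LYP-D3(BJ)/def2-SVP, the gas phase, with a barrier measured from the complex of the two partners. The bond orders are of Wiberg's kind, in the IAO basis. Three things stay open here: the place of the transition state on the path, its height, and how far the two forming bonds have come there.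

How far apart do C1 and C4 stand near the start of the stretch, and N2 and C9? 2% of the way along the stretch of the path in which the bonds change, the electronic energy at B3LYP-D3(BJ)/def2-SVP in the gas phase lies 6.4 kcal/mol above the complex of the two partners; C1-C4 measures 2.77 Å (bond order 0.05), N2-C9 measures 2.54 Å (0.07).

Where does the transition state lie? The transition state comes at 38% of the stretch of the path in which the bonds change.

How high does it stand? The calculation finds a 12.3 kcal/mol barrier above the complex of the two partners, in electronic energy at B3LYP-D3(BJ)/def2-SVP in the gas phase. Beside it stands a 15.4 kcal/mol barrier above the complex of the two partners, in electronic energy at ωB97M-V/def2-TZVP//B3LYP-D3(BJ)/def2-SVP in the gas phase.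

And how far have the two forming bonds come at that saddle point? At the transition state the two forming bonds stand, on average, at 28% of their change in bond order; under 40% counts as early and over 60% as late, so it is early; the per cent of the stretch measures something else, the place on the way.

What do C1-C4 and N2-C9 show further along? 50% of the way along the stretch of the path in which the bonds change, the electronic energy at B3LYP-D3(BJ)/def2-SVP in the gas phase lies 9.9 kcal/mol above the complex of the two partners; C1-C4 measures 2.06 Å (bond order 0.49), N2-C9 measures 2.07 Å (0.45).

In the calculation, from the point at 50% of that stretch the energy has 67.0 kcal/mol yet to fall to the minimum at the product end of the path. The step carries a reaction energy that comes to -57.1 kcal/mol between the minima at the two ends of the path, in electronic energy at B3LYP-D3(BJ)/def2-SVP in the gas phase.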